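`COC[N:8]=[N+:5]=[N-:2].C[C:7]#[C:6]Br`

A bromine atom sits on C6 and a methyl group on C7, the two carbons of the triple bond in the alkyne `C[C:7]#[C:6]Br`. Each of these carbons carries one substituent and no hydrogen. In the azide `COC[N:8]=[N+:5]=[N-:2]`, N8 carries a methylene carbon, and this methylene carbon is bonded to the oxygen of a methoxy group; the whole substituent on N8 is a methoxymethyl group. The three nitrogens form an unbranched chain, with N5 in the middle and N2 at the free end. As drawn, N5 bears a formal positive charge, N2 bears a formal negative charge, and N8 bears none.

The two molecules join at both ends of this nitrogen chain. N8-C7 forms, linking the nitrogen that bears the methoxymethyl group to the carbon that bears the methyl group. N2-C6 forms, linking the free end of the chain to the carbon that bears the bromine atom. The reacting atoms N8, N5, N2, C6 and C7 thus make up a ring of five atoms. N8-N5 and N5-N2, drawn as double bonds in the azide, become ring bonds of the product, and C7-C6, drawn as a triple bond in the alkyne, becomes a ring bond too. No bond breaks, and every atom of both molecules stays in the product.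

The product `COC[n:8]1[n:5][n:2][c:6](Br)[c:7]1C` is a triazole, a five-membered ring of three adjacent nitrogens and two carbons. The methoxymethyl group stays on N8, the methyl group stays on C7, and the bromine atom stays on C6. N5 and N2 carry no substituent. In the ring, the methyl group stands between the methoxymethyl group and the bromine atom.

As drawn, this reaction is a 1,3-dipolar cycloaddition of an azide to an alkyne; a card of that class is counted over 56 such reactions that we have computed ourselves, each with a path that joins its two ends; all of them pair an azide with an internal alkyne or ethyne. A barrier counts from the separated molecules; all energies are electronic, at ωB97M-V/def2-TZVP//B3LYP-D3(BJ)/def2-SVP in the gas phase. The card's median barrier is 20.0 kcal/mol, and eight of ten of its barriers lie between 15.1 kcal/mol and 21.6 kcal/mol. With each member left out in turn, the median of the others misses its barrier by 2.0 kcal/mol on the mean and comes within two kcal/mol for 75% of them. Made without this reaction, the estimate is 19.9 kcal/mol. Calculated, the barrier is 21.5 kcal/mol. This barrier lies at the upper edge of the span in which eight of ten of the card's barriers lie. The estimate came out 1.6 kcal/mol too low, a miss about as large as the card's mean error of 2.0 kcal/mol. At the saddle point, N8-C7: between 2.15 Å and 2.30 Å in eight of ten of the card's reactions, 2.23 Å by the card's estimate, 2.23 Å in the calculation; N2-C6: between 2.12 Å and 2.25 Å in eight of ten of the card's reactions, 2.16 Å by the card's estimate, 2.22 Å in the calculation. As judged by how far its bonds have changed, the saddle point is early.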